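Exam question: work through the step `C(#Cc1ccc(cc1)C(=O)OC[C@@]1(CO)CC(C(O1)=O)=C(C)C)c1ccc([C:5]#[CH:8])cc1.[N-:1]=[N+:3]=[N:9]c1ccc(OC)cc1>>[C@@]1(COC(c2ccc(C#Cc3ccc(-[c:5]4[n:9]([n:3][n:1][cH:8]4)-c4ccc(OC)cc4)cc3)cc2)=O)(CC(C(=O)O1)=C(C)C)CO` from its structures to its barrier.

Which of the two new carbon-nitrogen bonds is the shorter at the saddle point?

The reaction is a cycloaddition of an azide to a terminal alkyne that gives the 1,5-triazole.

The substrate carries two triple bonds, and the one that reacts is the terminal one, C8-C5. C8 bears the hydrogen and C5 bears a benzene ring. That ring links through the internal triple bond to a second benzene ring, the ester group and the five-membered lactone ring, and all of these stand unchanged on both sides of the arrow. In the anisyl azide, N9 bears the anisyl ring, N3 is the central nitrogen and N1 the terminal one.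

Two bonds form, C8-N1 and C5-N9, so a ring closes. The triazole ring of the product has five members. In the product, the anisyl ring stands on N9 and the benzene ring on C5, these two atoms are bonded to each other, and C8 keeps its hydrogen.

Here, the charges and the Wiberg bond orders were computed with GFN2-xTB. Three things remain open. How long are the new bonds at the saddle point, and what bond orders do they have? What bond orders do the bonds of the two partners show in the same structure? Which partner gives up charge?

How high is the step, and where does it come out?

The neural network potential OrbMol v2 yielded both geometries and energies. The potential approximates ωB97M-V with def2-TZVPD. Geometries and energies both include a correction from a small network trained on like steps at the potential's target DFT level. For the energies, barriers are counted from the complex of the two partners, in gas-phase electronic energy.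

For the distances of the new bonds, C8-N1 in the transition structure, 2.08 Å, is shorter than C5-N9, 2.19 Å. Beside these stand C8-N1 measuring 1.36 Å at the end of the path and C5-N9 measuring 1.36 Å at the product end of the path.

Turning to the bond orders of the new bonds, the computed structure shows a bond order of 0.31 for C8-N1 at the saddle and a bond order of 0.21 for C5-N9. The reacting triple bond of the substrate shows a bond order of 2.52 for C8-C5. The azide chain shows a bond order of 1.45 for N9-N3 and a bond order of 2.05 for N3-N1.

Charge moves between the partners: the substrate has given up electron density at the transition state, and the anisyl azide has taken up electron density at the transition state.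

The computation shows a barrier that comes to 25.6 kcal/mol. The balance of the step, as computed, is a -63.7 kcal/mol reaction energy, from start to end of the path. One conformer and arrangement of the partners was followed, and a lower one is not ruled out.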